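How close can somebody get to this transition state with nothing but the structures to go on?

Begin with what the forecaster could see, and what not. It saw the reaction as drawn: `Cc1cccc([C:6]#[N+:8][S-:4])c1.CS[C:3]#[CH:7]>>CS[c:3]1[s:4][n:8][c:6](-c2cccc(C)c2)[cH:7]1`. It also knew the bonds that change, the level and the medium, and it saw none of the calculation's numbers. As drawn, from left to right, this step is a 1,3-dipolar cycloaddition of a nitrile sulfide to an alkyne. Partner A is `Cc1cccc([C:6]#[N+:8][S-:4])c1`, which bears S4, C6 and N8, and partner B is `[CH:7]#[C:3]SC`, which bears C3 and C7.

Let us read the drawing first. Two bonds form, C6-C7 and S4-C3. C6-N8 and C7-C3 are drawn as triple bonds in the reactants. The methylthio group sits on C3, and the aryl ring with its methyl group sits on C6. The product as drawn holds a five-membered ring.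

Now the reasoning. The forecaster reasoned that the step should run strongly downhill, so the transition state should be early. The forecaster reasoned that the methylthio group on C3 would push the largest frontier coefficient of the alkyne onto C7. It expected the accepting orbital of the dipole to sit on C6, so C6 and C7 should draw close. The forecaster pictured the large sulfur S4 reaching C3 from a longer distance. It expected the methylthio group on C3 to stretch that distance further. The forecaster reasoned that a nitrile sulfide should have a small orbital gap to an alkyne. It assumed that bringing two molecules together would add an entropic cost to the electronic barrier. From all this the forecaster inferred a definite length for each forming bond and a definite barrier.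

Let us go through the calculation one item at a time, starting with the geometry. The saddle point has a single imaginary frequency of 367i cm-1. Along the path the bonds change in one stage.

Take the carbon-carbon contact there: the optimised structure has C6-C7 measuring 2.24 Å at the transition state. The forecast of 2.25 Å for C6-C7 came out 0.01 Å too long, which counts as a hit. Now the sulfur end, where the calculation has S4-C3 measuring 2.83 Å. The forecast of 2.55 Å for S4-C3 came out 0.28 Å too short. The finished ring has C6-C7 measuring 1.44 Å at the product end of the path and S4-C3 measuring 1.75 Å.

Lengths are one way of looking at the bonds, and bond orders are another. The bond orders are of Wiberg's kind, in the IAO basis and the charges are IAO charges, at B3LYP-D3(BJ)/def2-SVP. At the saddle point the new contacts stand at C6-C7 with a bond order of 0.25 at the transition state and S4-C3 with a bond order of 0.19. The old multiple bonds keep C6-N8 with a bond order of 2.15 and C7-C3 with a bond order of 2.53. C6-C7 has made 20% of its change in bond order, and S4-C3 has made 16% of its change in bond order. On average the two forming bonds stand at 18% of their change in bond order. Where on the path does that leave the saddle point? The blind forecast that the transition state would be early holds: the transition state is early. Between the two molecules, partner A has given up 0.07 e of charge at the transition state, and partner B has taken up 0.07 e of charge at the transition state.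

What remains is the energy. For these numbers, the level is ωB97M-V/def2-TZVP//B3LYP-D3(BJ)/def2-SVP in the gas phase and the energies are given in free energy (harmonic, 1 atm), unless something else is named; a barrier is counted from the separated molecules. Reaching the saddle-point geometry has its price, and the calculation splits it up: the 12.2 kcal/mol of electronic energy to distort partner A, the 6.6 kcal/mol of electronic energy to distort partner B and the electronic interaction energy of -13.3 kcal/mol between them add up to the barrier of 5.5 kcal/mol in electronic energy above the separated molecules at B3LYP-D3(BJ)/def2-SVP in the gas phase. Across the whole step there is a reaction energy of -68.4 kcal/mol in free energy (harmonic, 1 atm) between the separate, relaxed molecules of the two sides at ωB97M-V/def2-TZVP//B3LYP-D3(BJ)/def2-SVP in the gas phase. Last of all comes a barrier of 22.0 kcal/mol in free energy (harmonic, 1 atm) above the separated molecules at ωB97M-V/def2-TZVP//B3LYP-D3(BJ)/def2-SVP in the gas phase. The blind forecast of 21.0 kcal/mol for the barrier in free energy (harmonic, 1 atm) above the separated molecules at ωB97M-V/def2-TZVP//B3LYP-D3(BJ)/def2-SVP in the gas phase came out 1.0 kcal/mol too low, which counts as a hit.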